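The hydrogen member: `O=[C:4]=[CH2:5].C[C:2](C)=[C:9]=O>>C[C:2]1(C)[C:4](=O)[CH2:5][C:9]1=O`. The methoxy member: `CO[CH:5]=[C:4]=O.C[C:2](C)=[C:9]=O>>CO[CH:5]1[C:4](=O)[C:2](C)(C)[C:9]1=O`. The two reactions shown share their class: either one, taken from left to right as drawn, is a [2+2] cycloaddition of two ketenes to a cyclobutane-1,3-dione.

Both reactions share one molecule on the left-hand side, in which C2 bears two methyl groups and a double bond to C9, and C9 bears a double bond to oxygen. The other molecule on the left-hand side of each member has C5 doubly bonded to C4 and C4 doubly bonded to oxygen. The right-hand side of each member is one molecule, built on a four-membered carbon ring with two ketone groups on opposite corners. In that ring, C2 and C5 are each bonded to C4 and C9. The right-hand side has two bonds that the left-hand side lacks: C5-C9 and C4-C2 form. The double bonds C5-C4 and C2-C9 are gone; each drops to a single bond. The one changed group sits directly on C5, an atom whose bonds change. In the hydrogen member, that group is a hydrogen on C5, which carries two hydrogens on each side. In the methoxy member, a methoxy group takes its place, bonded through its oxygen to C5 on each side, and C5 keeps one hydrogen.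

For both members the reaction energy is taken between the separate, relaxed molecules of the two sides, right-hand side less left-hand side; structures are not part of the comparison: reactants and products are those of B3LYP-D3(BJ)/def2-SVP, and so are the harmonic frequencies; what is compared throughout is the reaction energy at B3LYP-D3(BJ)/def2-SVP in the gas phase; a difference of 1.0 kcal/mol or less is too close to call; above that, the lower reaction energy is the more negative or less positive one; in the free energies the temperature is 298.15 K and each molecule is an ideal gas at 1 atm; where two molecules become one, the free motion of two is traded for vibration in one, and the entropy so lost puts the reaction energy in free energy above the electronic one. In electronic energy, -28.7 kcal/mol is computed as the reaction energy of the hydrogen member, -35.9 kcal/mol as that of the methoxy member; the two differ by 7.2 kcal/mol, with the methoxy member the lower. In free energy the hydrogen member shows a reaction energy of -12.9 kcal/mol, the methoxy member one of -19.8 kcal/mol; the methoxy member's reaction energy is the lower of the two, by 6.9 kcal/mol. On paper, the methoxy member's reaction forwards and the hydrogen member's backwards add up to an exchange, whose energy is the methoxy member's reaction energy less the hydrogen member's. The step from electronic energy to free energy changes the reaction energy of the hydrogen member by +15.8 kcal/mol and that of the methoxy member by +16.1 kcal/mol; the difference between the two changes by 0.3 kcal/mol, from -7.2 kcal/mol to -6.9 kcal/mol. Within the class (31 counted pairs from 32 reactions), the median sizes are 16.9 kcal/mol for the shift of a reaction energy and 0.5 kcal/mol for the change of a difference; in eight pairs out of ten the change stays at 0.8 kcal/mol or less; ranking is possible in electronic energy for 25 pairs: in free energy the ranking comes out the same in 24, opposite in none, too close to call in 1; this pair was itself counted. For one more pair from the class, carry the difference in electronic energy over unchanged; eight times out of ten the difference in free energy lies within 0.8 kcal/mol of that; the ranking is kept in 24 of 25 ranked pairs; one reaction energy alone shifts by 16.9 kcal/mol in the median, at least double the 0.5 kcal/mol of a difference; the 0.8 kcal/mol reflects how the differences scatter, not how accurate the harmonic treatment is. This pair: a change of 0.3 kcal/mol in the difference, within the 0.8 kcal/mol that covers eight pairs in ten; the ranking is the same both times: the methoxy member lies lower in electronic energy and in free energy.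

How often such an estimate holds was counted on some computed cases of the class; for further cases it may hold less often.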